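Question: for the step `C[N:1]1C[CH:6]([C:2]#N)[NH:3][CH:4]1C>>C[N:1](C/[CH:6]=[NH+:3]\[CH-:4]C)[C:2]#N`, how high is the barrier, how long are the bonds to the migrating cyano carbon at the saddle point, and where along the path does the transition state lie?

The forecaster pictured a cyano group handed over from carbon to nitrogen while the five-membered ring opens. Read from the drawn structures, the reactant `C[CH:4]1[NH:3][CH:6]([C:2]#N)C[N:1]1C` is a saturated ring with two nitrogen atoms, and the cyano group stands on C6. In the step C4-N1 breaks, C6-C2 breaks and N1-C2 forms. The product `C[CH-:4]/[NH+:3]=[CH:6]\C[N:1](C)[C:2]#N` is an open chain that is drawn with a positive formal charge on N3 and a negative formal charge on C4.

The forecaster reasoned that cleaving the ring bond to leave negative charge on C4 would be costly without a surrounding medium. It reasoned that the cyano carbon would have to bridge C6 and N1 in an awkward geometry, with partial bonds to both centres. The forecaster judged that a product with separated charges should lie well above the reactant in energy, so the saddle point was expected to look like the product. From this it expected a late transition state. The bond from C6 to the cyano carbon should then be largely gone, and the bond to N1 should be close to made. The cyano carbon was expected to sit somewhat closer to N1 than to C6. The barrier was expected to be very high.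

Now to the calculation, beginning with the geometry. At the saddle point the reacting atoms form a ring of five atoms. The new bond to nitrogen comes out as N1-C2 measuring 1.54 Å at the transition state, against N1-C2 measuring 1.33 Å at the product end of the path. The blind forecast of 1.85 Å for N1-C2 at the transition state came out 0.31 Å too long. The bond that holds the cyano group on the ring starts as C6-C2 measuring 1.48 Å at the reactant end of the path, and the optimised saddle point has C6-C2 measuring 1.63 Å at the transition state. On this second distance, the forecast of 2.05 Å for C6-C2 came out 0.42 Å too long. The ring bond itself is found as C4-N1 measuring 2.27 Å, starting from C4-N1 measuring 1.47 Å at the reactant end of the path.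

How far has each bond come? A word on terms: by bond order is meant the Wiberg bond order in the IAO basis, by charge the IAO charge, at B3LYP-D3(BJ)/def2-SVP. For the ring bond, C4-N1 has made 70% of its change in bond order at the transition state. For the bond to nitrogen, N1-C2 has made 65% of its change in bond order. For the bond to C6, C6-C2 has made 23% of its change in bond order. Over the set, the three forming and breaking bonds have made 53% of their change in bond order on average, and the calculation assigns a synchronicity of 0.71 at the transition state. As for the sequence, along the path C6-C2 lags behind C4-N1, and the path runs in one stage. Regarding the place of the saddle point on the path, the blind forecast that the transition state would be late does not hold: this is a central transition state.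

The energies remain. The convention is this: what follows is electronic energy at M06-2X/def2-TZVP on geometries from B3LYP-D3(BJ)/def2-SVP in the gas phase wherever nothing else is named, with each barrier counted from the minimum at the reactant end of the path. Between the two ends the calculation finds a reaction energy of 43.8 kcal/mol in electronic energy between the minima at the two ends of the path at M06-2X/def2-TZVP//B3LYP-D3(BJ)/def2-SVP in the gas phase. Two other functionals can be set beside it: one yields a barrier in electronic energy above the minimum at the reactant end of the path at B3LYP-D3(BJ)/def2-SVP in the gas phase that comes to 91.0 kcal/mol. The other yields a barrier in electronic energy above the minimum at the reactant end of the path at ωB97M-V/def2-TZVP//B3LYP-D3(BJ)/def2-SVP in the gas phase that comes to 97.3 kcal/mol. The climb that answers the question is a barrier in electronic energy above the minimum at the reactant end of the path at M06-2X/def2-TZVP//B3LYP-D3(BJ)/def2-SVP in the gas phase that comes to 97.9 kcal/mol. The blind forecast of 58.0 kcal/mol for the barrier in electronic energy above the minimum at the reactant end of the path at M06-2X/def2-TZVP//B3LYP-D3(BJ)/def2-SVP in the gas phase came out 39.9 kcal/mol too low.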